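In `N#C[C:6](=[CH2:8])[CH-:9][N+:2]#[C:5]c1ccccc1>>N#C[C:6]1=[CH:9][N:2]=[C:5](c2ccccc2)[CH2:8]1`, which bonds change, and how far does the barrier move between two kinds of calculation?

The bond that has to be made is C5-C8, and no bond breaks outright. The step drawn here, read from left to right, is a 1,5-electrocyclisation of a C-vinyl nitrile ylide. Let us walk along the reactant, an open chain, from one end to the other. C5 carries the phenyl ring and is joined by a triple bond to N2, which bears a formal positive charge. N2 is bonded to C9, a carbon with one hydrogen and a formal negative charge. C9 is bonded to C6, which carries the cyano group, and C6 is joined by a double bond to C8, a methylene end with two hydrogens. C5 and C8 are the two atoms that meet. In the product, the new C5-C8 bond closes a five-membered ring of C5, N2, C9, C6 and C8, and both formal charges are gone. C9-C6 rises to a double bond, C6-C8 drops to a single bond, and C5-N2 is drawn double.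

Electronic energies in the gas phase, barriers from the reactant at its lowest located minimum; both levels on geometries from B3LYP-D3(BJ)/def2-SVP. From B3LYP/def2-SVP to B3LYP-D3(BJ)/def2-SVP this step's barrier goes from 12.3 kcal/mol to 10.7 kcal/mol: by -1.6 kcal/mol. In its class 145 steps are computed alike, median move -1.1 kcal/mol; eight of ten of those steps lie between -2.5 kcal/mol and -0.3 kcal/mol: this step lies inside that span. A median move of -1.1 kcal/mol is less than the scatter around it: the allowance counts for more than the median; the B3LYP-D3(BJ)/def2-SVP barrier of a next step computed alike is estimated from its B3LYP/def2-SVP barrier by adding the class's median, and 1.4 kcal/mol is the allowance: for eight of ten or more of the counted steps the allowance was enough. This step's own barriers, 12.3 kcal/mol at B3LYP/def2-SVP and 10.7 kcal/mol at B3LYP-D3(BJ)/def2-SVP, differ by 1.6 kcal/mol; once the median is added the distance is 0.5 kcal/mol (the sum: 11.2 kcal/mol): within the allowance. The 145 steps counted include this step.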